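Which bonds change, and between which named atoms, in the step `C[CH:7](C)[C:1](C)(C)[S@@:9](C)=[O:6]>>C[C:7](C)=[C:1](C)C.C[S:9][OH:6]`? As drawn, from left to right, this step is a sulfoxide syn elimination. In the reactant, C1 carries two methyl groups and S9, and the neighbouring C7 carries two methyl groups and H7. H7 is the one hydrogen on C7, and C1 bears none. S9 carries a methyl group and O6 besides C1, and it is a stereocentre as drawn. H7 passes from C7 to O6: the H7-C7 bond breaks and the H7-O6 bond forms. The C1-S9 bond also breaks, and C7-C1 rises to a double bond. One product is tetramethylethylene, with two methyl groups on each alkene carbon. The other is methanesulfenic acid, in which S9 carries the methyl group and O6 carries the former H7, and the sulfur-oxygen bond is drawn single. Each barrier stands above the reactant at its lowest located minimum; the structures are the gas-phase ones throughout, and a solvent model is laid on them in single-point calculations; barriers are told in electronic energy, at B3LYP-D3(BJ)/def2-SVP. For this step a barrier of 24.7 kcal/mol in a conductor-like polarizable continuum model of acetonitrile stands beside one of 23.8 kcal/mol in the SMD (solvation model based on density) continuum model of acetonitrile, a shift of -0.9 kcal/mol with the change of model. In the class as counted, 96 steps, the shift of the barrier has -0.8 kcal/mol as its median and -1.0 kcal/mol to -0.4 kcal/mol as the span of eight in ten; this step, itself counted, lies within that span. If a further step of this class is in question, its barrier in the conductor-like model of acetonitrile less 0.8 kcal/mol stands for the one in the SMD model of acetonitrile, in most cases within 0.4 kcal/mol, the span's greatest distance from the median; the margin tells how well the one model's barrier can stand in for the other's, nothing on either model's accuracy. This step's barrier by the rule is 24.7 kcal/mol less 0.8 kcal/mol, which is 23.9 kcal/mol; the calculation in the SMD model of acetonitrile gives 23.8 kcal/mol, so that 0.1 kcal/mol lies between the two, inside the margin; with nothing taken off the gap would be 0.9 kcal/mol.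

How often such an estimate holds was counted on some computed cases of the class; for further cases it may hold less often.

On the same geometries the more reliable ωB97M-V/def2-TZVP puts this step's gas-phase barrier 13.1 kcal/mol higher than B3LYP-D3(BJ)/def2-SVP does.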